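The 3,5-difluorophenyl member is drawn as `O=[C:1]=[CH:9]Br.Fc1cc(F)cc([CH:5]=[O:6])c1>>O=[C:1]1[C@@H:9](Br)[C@H:5](c2cc(F)cc(F)c2)[O:6]1`, and the difluoromethyl member as `O=[C:1]=[CH:9]Br.FC(F)[CH:5]=[O:6]>>O=[C:1]1[C@H:9](Br)[C@@H:5](C(F)F)[O:6]1`.

The two reactions shown share their class: either one, taken from left to right as drawn, is a [2+2] cycloaddition of a ketene with a carbonyl compound to a beta-lactone.

Both reactions have the same ketene on the left-hand side, with C1 as its carbonyl carbon and C9 as the carbon that bears bromine and hydrogen. The other reactant in each member is a carbonyl compound whose carbon-oxygen double bond joins C5 and O6. The right-hand side of each reaction is a single molecule, a beta-lactone with a four-membered ring of C1, C9, C5 and O6. Two bonds are new on that side: C9-C5 forms between the two carbons, and C1-O6 closes the ring. Two double bonds of the left-hand side are gone: C9-C1 drops to a single bond, and C5-O6 drops to a single bond. The one group that is changed stands on C5, on both sides of each reaction, and so on an atom whose bonds change. In the 3,5-difluorophenyl member, C5 is bonded to a ring carbon of that group, and the two fluorines stand at the meta positions of the ring. In the difluoromethyl member, C5 is bonded to the group's one carbon, which bears both fluorines and a hydrogen.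

Right-hand side less left-hand side, taken between the separate, relaxed molecules of the two sides: that is either member's reaction energy; two reaction energies within 1.0 kcal/mol of each other are too close to call; otherwise the more negative one is named as the lower; reactants and products keep their gas-phase structures, and the solvent model is applied to these in a single-point calculation; the level B3LYP-D3(BJ)/def2-SVP and electronic energy are common to the four reaction energies.

The 3,5-difluorophenyl member's reaction energy in the gas phase amounts to -32.0 kcal/mol, the difluoromethyl member's to -40.4 kcal/mol; the two differ by 8.4 kcal/mol, with the difluoromethyl member the lower.

In a conductor-like polarizable continuum model of toluene, -32.2 kcal/mol is computed as the reaction energy of the 3,5-difluorophenyl member, -40.8 kcal/mol as that of the difluoromethyl member: the difluoromethyl member is lower in reaction energy by 8.6 kcal/mol.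

Subtracting the 3,5-difluorophenyl member's reaction energy from the difluoromethyl member's gives the energy of a formal exchange: the difluoromethyl member's reaction forwards, the 3,5-difluorophenyl member's backwards.

From the gas phase to the conductor-like model of toluene, -0.2 kcal/mol is the shift of the 3,5-difluorophenyl member's reaction energy and -0.4 kcal/mol that of the difluoromethyl member's; the difference was -8.4 kcal/mol and becomes -8.6 kcal/mol: a change of 0.2 kcal/mol.

For this class the count runs over 461 pairs, which draw on 357 reactions: a reaction energy shifts by 0.2 kcal/mol in the median, a difference by 0.2 kcal/mol (sizes only); eight in ten differences change by 0.4 kcal/mol at most; ranking is possible in the gas phase for 393 pairs: in the conductor-like model of toluene the ranking comes out the same in 387, opposite in none, too close to call in 6; that count includes this pair.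

In the case of one more pair from this class, no correction is applied: the difference in the gas phase is taken over in the conductor-like model of toluene, and eight times out of ten that misses by 0.4 kcal/mol or less; the lower member stays the lower in 387 of 393 pairs that can be ranked; in this class one reaction energy alone shifts no more than a difference changes: 0.2 kcal/mol against 0.2 kcal/mol in the median; the counts compare one setting with the other and give no verdict on the continuum model.

This pair: a change of 0.2 kcal/mol in the difference, within the 0.4 kcal/mol that covers eight pairs in ten; and the difluoromethyl member keeps the lower reaction energy from the gas phase to the conductor-like model of toluene.

How often such an estimate holds was counted on some computed cases of the class; for further cases it may hold less often.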